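`[N-:9]=[N+:1]=[O:8].COC(=O)O[CH:6]=[CH2:3]`

What sits at the reacting atoms of the alkene? C6 carries one hydrogen and an oxygen of a carbonate group, whose other single-bonded oxygen bears a methyl group. C3 is a methylene end with two hydrogens. The step as drawn is `[N-:9]=[N+:1]=[O:8].COC(=O)O[CH:6]=[CH2:3]>>COC(=O)O[C@H:6]1[N:9]=[N:1][O:8][CH2:3]1`.

The step drawn here, read from left to right, is a 1,3-dipolar cycloaddition of nitrous oxide to an alkene.

What sits at the reacting atoms of the other molecule? Nitrous oxide is a chain of three atoms with no substituent. N1 stands between N9 and O8 and has a formal positive charge, and N9 has a formal negative charge.

Which bonds form? O8-C3 forms, joining the oxygen end of the chain to the methylene end of the alkene, and N9-C6 forms in the same step, joining the nitrogen end to the carbon that bears the carbonate group.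

Which drawn bonds lose their double character? C3-C6 drops to a single bond, and O8-N1 drops to a single bond.

What is drawn at the end? The product is a ring through C6, N9, N1, O8 and C3, with no formal charges, and C6 is a stereocentre bearing the carbonate group.

As its zero a barrier has the separated molecules; the level is B3LYP-D3(BJ)/def2-SVP throughout, and the kind of energy is electronic; the geometries are those optimised in the gas phase, and a solvent model enters by single-point energies on them. For this step a barrier of 28.0 kcal/mol in a conductor-like polarizable continuum model of acetonitrile stands beside one of 25.7 kcal/mol in the SMD (solvation model based on density) continuum model of acetonitrile; the shift with the change of model is -2.3 kcal/mol. Across the 284 steps counted in this class, the barrier shifts by a median of -1.5 kcal/mol, in eight of ten steps by -1.9 kcal/mol to -1.2 kcal/mol; this step is one of the counted; it lies below that span. When a further step of the class is taken up, the estimate of the barrier in the SMD model of acetonitrile is the value in the conductor-like model of acetonitrile less 1.5 kcal/mol; the margin that goes with the estimate is 0.4 kcal/mol, the span's greatest distance from the median; no error of a continuum model is in that margin, only the spread of the shift. This step's barrier by the rule is 28.0 kcal/mol less 1.5 kcal/mol, which is 26.5 kcal/mol; computed in the SMD model of acetonitrile, the barrier is 25.7 kcal/mol; the gap, 0.8 kcal/mol, lies outside the margin; without the 1.5 kcal/mol of the rule the gap is 2.3 kcal/mol.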